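`FC(F)(F)[C:2]#[N+:5][O-:9].COC(=O)[C:7](SC)=[CH2:8]`

Five atoms make up the ring in which the bonds change: C2, N5, O9, C7 and C8. What has to be known is what joins them, and the drawn reaction says that much: `FC(F)(F)[C:2]#[N+:5][O-:9].COC(=O)[C:7](SC)=[CH2:8]>>COC(=O)[C@@:7]1(SC)[O:9][N:5]=[C:2](C(F)(F)F)[CH2:8]1`. The step drawn here, read from left to right, is a 1,3-dipolar cycloaddition of a nitrile oxide to an alkene. Partner A is `[O-:9][N+:5]#[C:2]C(F)(F)F`, which bears C2, N5 and O9, and partner B is `[CH2:8]=[C:7](SC)C(=O)OC`, which bears C7 and C8.

Two bonds have to form, C2-C8 and O9-C7. C8-C7 drops to a single bond, and C2-N5 goes from triple to double. C2 carries the trifluoromethyl group, C7 carries both the ester group and the methylthio group, and C8 is a methylene end. The drawing leaves the real questions open. Do both new bonds grow along one path, or does an intermediate stand between them? If one comes first, which one? And what does the whole thing cost?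

The path runs in one stage. Timing needs geometry. The saddle point shows C2-C8 at 2.15 Å and O9-C7 at 2.83 Å at the transition state. The closed ring has C2-C8 measuring 1.50 Å at the product end of the path and O9-C7 measuring 1.47 Å. A distance is an indirect gauge, so the next thing to ask is how much bonding each one carries. By bond order is meant the Wiberg bond order in the IAO basis, by charge the IAO charge, at B3LYP-D3(BJ)/def2-SVP. C2-C8 stands at 30% of its change in bond order at the transition state, while O9-C7 stands at 11% of its change in bond order. Along the path O9-C7 lags behind C2-C8.

What does the motion across the saddle point involve? There is a single imaginary frequency of 358i cm-1, and of the stretching of the two forming bonds in the imaginary mode, C2-C8 makes up 81%. How far along is the structure as a whole? On average the two forming bonds stand at 21% of their change in bond order at the transition state, and the transition state is early. And the bonds that lose order? The old framework still has a bond order of 2.07 for C2-N5 at the transition state and a bond order of 1.56 for C8-C7.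

Which partner gives electrons? Partner B has given up 0.09 e of charge at the transition state, and partner A has taken up 0.09 e of charge at the transition state.

Now the energies, and what they are counted from. Barriers are counted from the complex of the two partners; unless something else is named they are given in electronic energy, in the gas phase, at ωB97M-V/def2-TZVP//B3LYP-D3(BJ)/def2-SVP. What does it cost to bend each partner into the shape of the saddle point? The electronic distortion energy of partner B at B3LYP-D3(BJ)/def2-SVP in the gas phase, 3.0 kcal/mol, is smaller than that of partner A, 12.7 kcal/mol. The contact between them brings an electronic interaction energy of -14.0 kcal/mol between the two distorted partners at the transition state at B3LYP-D3(BJ)/def2-SVP in the gas phase.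

How high, then, is the step? The calculation puts it at a barrier of 14.7 kcal/mol in electronic energy above the complex of the two partners at ωB97M-V/def2-TZVP//B3LYP-D3(BJ)/def2-SVP in the gas phase. And where does it end? The path closes with a reaction energy of -47.0 kcal/mol in electronic energy between the minima at the two ends of the path at ωB97M-V/def2-TZVP//B3LYP-D3(BJ)/def2-SVP in the gas phase.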